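`C1CC1[N+:2](=[CH2:1])[O-:7].CCC[C:6]#[N:3]`

Start with the ring of five atoms in which the bonds change, C1, N2, O7, C6 and N3, and read them off the reaction as drawn: `C1CC1[N+:2](=[CH2:1])[O-:7].CCC[C:6]#[N:3]>>CCC[C:6]1=[N:3][CH2:1][N:2](C2CC2)[O:7]1`. The step drawn here, read from left to right, is a 1,3-dipolar cycloaddition of a nitrone to a cyano group.

What are you looking at on the left? One molecule is the nitrone: C1 is its methylene end, N2 carries a positive charge and a cyclopropyl group, and O7 carries the negative charge. The other molecule is butanenitrile, where the cyano group has C6 as its carbon, bearing a propyl chain, and N3 as its terminal nitrogen. And on the right? There is one neutral molecule, built around a ring of five atoms, with the cyclopropyl group now on a ring nitrogen and the propyl chain on a ring carbon.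

Which bonds are new? C1-N3 forms, joining the methylene carbon of the nitrone to the nitrogen of the cyano group. O7-C6 forms as well, joining the oxygen of the nitrone to the carbon of the cyano group. Which bonds are gone? As drawn, no link between two atoms is lost outright. C1-N2 drops to a single bond, and N3-C6 drops to a double bond. What becomes of the charges? N2 and O7 carry none on the right.

Geometries, harmonic frequencies and energies are all computed at B3LYP-D3(BJ)/def2-SVP in the gas phase; both reaction energies are taken between the separate, relaxed molecules of the two sides, the reactant side's energy being taken off the product side's; the class is one in which two molecules become one; 298.15 K, every species an ideal gas at 1 atm; the entropy term means minus the temperature times the entropy of the product side less that of the reactant side, so lost entropy shows as a plus. A correction of +16.2 kcal/mol leads from this step's reaction energy of -26.3 kcal/mol in electronic energy to -10.1 kcal/mol in free energy. +13.4 kcal/mol is the entropy term by itself: two freely moving molecules have become one, which trades translation and rotation for vibration; zero-point energy and thermal enthalpy make up the other +2.8 kcal/mol of the correction. Leaving the class aside and counting all 30,148 computed steps in which two molecules become one, none larger than 28 non-hydrogen atoms, the median of the corrections is +18.1 kcal/mol and four in five fall between +16.0 kcal/mol and +19.8 kcal/mol; for a similar step of a class not counted here the rule by the count of molecules says: add 18.1 kcal/mol to its electronic reaction energy; margin 2.1 kcal/mol. That margin comes from the classes counted, most of them cycloadditions, and does not hold for every class: many steps that join two molecules add only about 15 kcal/mol. Among 69 counted steps of this class the median correction is +16.5 kcal/mol; +15.8 kcal/mol to +17.2 kcal/mol holds four in five; the step told here stands inside that range. To estimate the reaction energy in free energy of a further step of this class, add 16.5 kcal/mol to its electronic reaction energy and allow a margin of 0.7 kcal/mol, that range's farthest reach from its median, which covers at least four in five of the counted steps; the two margins come from how far the corrections scatter; the error of the level itself is in neither. On this step the rule by the count of molecules gives -8.2 kcal/mol against -10.1 kcal/mol computed: 1.9 kcal/mol apart, inside the count's margin of 2.1 kcal/mol. By the class's rule the estimate is -26.3 kcal/mol plus 16.5 kcal/mol, or -9.8 kcal/mol: a gap of 0.3 kcal/mol to the computed -10.1 kcal/mol, inside that rule's margin of 0.7 kcal/mol; of the two the class's rule lands nearer.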